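The bonds at issue in `C[C:9]1=[CH:7][C:6](=O)[C@@:2]1(C)c1cccnc1>>C/[C:9]([CH:7]=[C:6]=O)=[C:2](\C)c1cccnc1` are C6-C2, C6-C7, C9-C2 and C7-C9. Only C6-C2 is lost as a connection: it breaks, and the step makes no connection between atoms that were unbonded. The other three join atoms that stay bonded on both sides of the arrow, and what changes in them is their order.

In the reactant, C2, C6, C7 and C9 make up a four-membered carbon ring, a cyclobutenone. C7-C9 is the double bond of that ring, and C6 carries the carbonyl oxygen. C2 is a saturated carbon bearing a methyl group and a six-membered ring that contains nitrogen, C9 bears another methyl group, and C7 bears a hydrogen.

Breaking C6-C2 opens this ring. C6-C7 rises to a double bond, so C6 ends up with two double bonds, one to C7 and one to its oxygen: a ketene. C9-C2 rises to a double bond and C7-C9 drops to a single bond, which leaves C7-C9 as the link between the new alkene and the ketene. The bookkeeping closes at every atom: C2, C6, C7 and C9 each keep their valence, and each substituent stays on the carbon that held it. The atoms of the six-membered ring appear in none of the changing bonds.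

C2 is the one stereocentre of the reactant, with four different groups on it. The product has no stereocentre; in its place stands the C9-C2 double bond, drawn with the two methyl groups on the same side, and so with the six-membered ring and the C7 arm on the same side as well.

The drawings give the connectivity. How high is the saddle point between the cyclobutenone and the ketene?

Each number in a solvent rests on single points at the gas-phase geometries, in electronic energy at B3LYP-D3(BJ)/def2-SVP, and is set against the gas phase; the barrier is counted from the minimum at the reactant end of the path; up to 0.5 kcal/mol counts as about the same. The calculation gives this ring opening a barrier of 25.7 kcal/mol in the gas phase. For acetonitrile, the conductor-like model raises the barrier by 1.0 kcal/mol; SMD raises it by 1.1 kcal/mol. For toluene, the conductor-like model raises the barrier by 0.6 kcal/mol; SMD raises it by 0.8 kcal/mol. In the conductor-like model the barrier comes out about the same in acetonitrile and in toluene: 0.4 kcal/mol apart. By charge is meant the IAO charge. The labelled atoms are the ring carbons of the reactant, C2, C6, C7 and C9: at them C6-C2 breaks, C6-C7 and C9-C2 rise to double bonds, and C7-C9 drops to a single bond. Signs aside, the labelled atoms bear 0.15 e more charge at the transition state than at the reactant end of the path. Of every 100 steps computed alike whose labelled atoms bear over 0.10 e more charge, signs aside, at the transition state, acetonitrile in the conductor-like model lowers the barrier in 64, leaves it about the same in 20 and raises it in 16: this step is one of the 16 with the higher barrier; in SMD acetonitrile raises this step's barrier.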